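How high is the barrier of the step drawn below, and which number may carry that name? The step is `Fc1cccc([N+:3]([BH3-:1])=[CH2:6])c1>>Fc1cccc([N:3]([BH2:1])[CH3:6])c1`. On the left, N3 carries three groups: a benzene ring with a fluorine meta to N3, the boron atom B1, and the methylene end C6, joined to N3 by a double bond. B1 carries H1 and two further hydrogens. N3 bears a positive formal charge and B1 a negative one, and on the right both formal charges are gone. H1 leaves B1 and ends on C6: H1-C6 forms, B1-H1 breaks, and C6-N3 drops to a single bond. C6 ends as a methyl group on N3.

The step drawn here, read from left to right, is a hydride shift from boron to carbon in the Lewis adduct of a borane and an imine. The step starts from the Lewis adduct of the borane and the imine, and the B-N bond stays; the saddle point and the path are computed here for that adduct alone, in the gas phase.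

How high is the saddle point on the way from B1 to C6? How far does that figure move with the kind of energy, the level and the medium?

The setting, unless another is named: electronic energy, ωB97M-V/def2-TZVP//B3LYP-D3(BJ)/def2-SVP, the gas phase, with a barrier measured from the reactant at its lowest located minimum. For this step the calculation finds a barrier of 26.4 kcal/mol at ωB97M-V/def2-TZVP//B3LYP-D3(BJ)/def2-SVP in the gas phase, in electronic energy, above the reactant at its lowest located minimum.

The first term to bring in is zero-point energy, the vibrational energy that a molecule keeps in its lowest vibrational state. With that term included, the step has a barrier of 24.9 kcal/mol at ωB97M-V/def2-TZVP//B3LYP-D3(BJ)/def2-SVP in the gas phase, in electronic energy with zero-point energy, above the reactant at its lowest located minimum. Enthalpy comes next, with a barrier of 24.8 kcal/mol at ωB97M-V/def2-TZVP//B3LYP-D3(BJ)/def2-SVP in the gas phase, in enthalpy, above the reactant at its lowest located minimum. Free energy brings a barrier of 25.2 kcal/mol at ωB97M-V/def2-TZVP//B3LYP-D3(BJ)/def2-SVP in the gas phase, in free energy (harmonic, 1 atm), above the reactant at its lowest located minimum. Handling the low modes separately leaves a barrier of 25.0 kcal/mol at ωB97M-V/def2-TZVP//B3LYP-D3(BJ)/def2-SVP in the gas phase, in free energy (low modes after Grimme, 1 atm), above the reactant at its lowest located minimum. The standard state is the final term: the harmonic treatment carries a barrier of 25.2 kcal/mol at ωB97M-V/def2-TZVP//B3LYP-D3(BJ)/def2-SVP in the gas phase, in free energy (harmonic, 1 M), above the reactant at its lowest located minimum, and the treatment of the low modes carries a barrier of 25.0 kcal/mol at ωB97M-V/def2-TZVP//B3LYP-D3(BJ)/def2-SVP in the gas phase, in free energy (low modes after Grimme, 1 M), above the reactant at its lowest located minimum.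

How much does the figure depend on the method applied to these geometries? Level after level on the same structures (the saddle point and the minima on both sides, from B3LYP-D3(BJ)/def2-SVP), the barrier in electronic energy above the reactant at its lowest located minimum in the gas phase reads 26.2 kcal/mol at B3LYP-D3(BJ)/def2-SVP, 24.4 kcal/mol at PBE0-D3(BJ)/def2-SVP, 26.3 kcal/mol at ωB97X-D/6-311+G(d,p) and 26.4 kcal/mol at ωB97M-V/def2-TZVP. Set against the level that produced the geometries, from B3LYP-D3(BJ)/def2-SVP to PBE0-D3(BJ)/def2-SVP//B3LYP-D3(BJ)/def2-SVP the barrier, counted from the reactant at its lowest located minimum, falls by 1.8 kcal/mol; both barriers are in electronic energy in the gas phase. In the second comparison, from B3LYP-D3(BJ)/def2-SVP to ωB97X-D/6-311+G(d,p)//B3LYP-D3(BJ)/def2-SVP the barrier, counted from the reactant at its lowest located minimum, moves by 0.1 kcal/mol: the two values count as about the same; both barriers are in electronic energy in the gas phase.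

Four calculations with a solvent continuum around the molecule come at the end of this survey. In the first, going from the gas phase to a conductor-like polarizable continuum model of acetonitrile at B3LYP-D3(BJ)/def2-SVP, in electronic energy, raises the barrier, counted from the reactant at its lowest located minimum, by 3.1 kcal/mol. In the second, going from the gas phase to the SMD (solvation model based on density) continuum model of acetonitrile at B3LYP-D3(BJ)/def2-SVP, in electronic energy, raises the barrier, counted from the reactant at its lowest located minimum, by 3.5 kcal/mol. In the third, going from the gas phase to a conductor-like polarizable continuum model of toluene at B3LYP-D3(BJ)/def2-SVP, in electronic energy, raises the barrier, counted from the reactant at its lowest located minimum, by 1.7 kcal/mol. In the fourth, going from the gas phase to the SMD (solvation model based on density) continuum model of toluene at B3LYP-D3(BJ)/def2-SVP, in electronic energy, raises the barrier, counted from the reactant at its lowest located minimum, by 1.7 kcal/mol.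

Where does the step lead, with the former H1 on C6? The path closes with a -32.9 kcal/mol reaction energy at B3LYP-D3(BJ)/def2-SVP in the gas phase, in electronic energy, between the minima at the two ends of the path. The step has a -33.1 kcal/mol reaction energy at ωB97M-V/def2-TZVP//B3LYP-D3(BJ)/def2-SVP in the gas phase, in electronic energy, between the minima at the two ends of the path.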